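Read from the structures as drawn, the reaction is `N#Cc1cccc([C@@H:2]2[CH:5]=[CH:8][CH:6]=[CH:7]2)c1>>N#Cc1cccc([C:2]2=[CH:5][CH:8]=[CH:6][CH2:7]2)c1`. As drawn, from left to right, this step is a [1,5]-sigmatropic hydrogen shift.

C2, the carbon that holds H2 in the reactant, carries a phenyl ring directly, and that phenyl ring bears a cyano group in the meta position relative to C2. Beside H2 and this aryl group, C2 has two ring neighbours, C5 and C7, so it is a saturated carbon, and the drawing of the reactant gives it a stereo mark only because the labels tell its two otherwise identical ring branches apart. The carbocycle of the reactant is a five-membered ring, a cyclopentadiene. Its double bonds lie between C5 and C8 and between C6 and C7, and a single bond joins C8 to C6. C5, C8, C6 and C7 each bear one hydrogen, which leaves the aryl group as the one substituent on the ring. C7, the carbon that receives H2, therefore carries no group of its own beyond that hydrogen.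

One bond forms and one breaks: H2-C7 forms and H2-C2 breaks. Four ring bonds change order in the same step. C2-C5 rises to a double bond, and C8-C6 rises to a double bond. C5-C8 drops to a single bond, and C6-C7 drops to a single bond. No bond of the aryl ring or of the cyano group stands among those that change.

New in the product is a methylene carbon, C7, which bears the former H2 and its original hydrogen. Next to it, C2 now bears the aryl group and no hydrogen, and its stereo mark is gone from the drawing.

In this class one molecule passes through the saddle point; level, geometries and harmonic frequencies: B3LYP-D3(BJ)/def2-SVP; an ideal gas, 298.15 K, 1 atm; barriers count from the reactant at its lowest located minimum. A Gibbs free energy of activation adds to the electronic barrier the changes in zero-point energy, thermal enthalpy and, times minus the temperature, entropy. A correction of -2.0 kcal/mol leads from 23.5 kcal/mol in electronic energy to 21.5 kcal/mol in free energy. 610 reactions counted for the class: a median correction of -1.9 kcal/mol, four in five between -2.9 kcal/mol and -1.1 kcal/mol; here it lies inside that range. What to try on a further reaction of the class: take off 1.9 kcal/mol, allow a margin of 1.0 kcal/mol; at least four cases in five stayed inside that. Here: 23.5 kcal/mol less 1.9 kcal/mol leaves 21.6 kcal/mol, against 21.5 kcal/mol computed: 0.1 kcal/mol apart, inside the margin.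

How often such an estimate holds was counted on some computed cases of the class; for further cases it may hold less often.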